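`CC[N:4]=[N+:9]=[N-:7].COC(=O)CC[C:6]#[CH:5]>>CC[n:4]1[n:9][n:7][c:6](CCC(=O)OC)[cH:5]1`

`CC[N:4]=[N+:9]=[N-:7].FC(F)(F)OC[C:6]#[CH:5]>>CC[n:4]1[n:9][n:7][c:6](COC(F)(F)F)[cH:5]1`

Read from left to right, both reactions drawn here are of one class: each is a 1,3-dipolar cycloaddition of an azide to an alkyne.

The single change between the two structures is one group on the alkyne: the (methoxycarbonyl)methyl member carries a (methoxycarbonyl)methyl group, a methylene carbon joined to the carbonyl carbon of a methyl ester, at the position where the trifluoromethoxy member carries a trifluoromethoxy group, an oxygen joined to a carbon with three fluorines. In both members one partner is ethyl azide, a chain of three nitrogens, N4, N9 and N7, with the ethyl group on N4. The other partner is a terminal alkyne: C5 bears hydrogen, and C6 bears a methylene carbon. The changed group is bonded to that methylene carbon, which stands between it and C6, and its attachment atom lies two bonds from C6. In both reactions two bonds form: N4-C5 and N7-C6. No bond breaks as drawn. C5-C6, a triple bond in the alkyne, stays as a ring bond, and N4-N9 and N9-N7, double bonds in the azide as drawn, stay as ring bonds too. Each product is a triazole, a ring of five atoms: N4 keeps the ethyl group, C5 keeps its hydrogen, and C6 keeps the methylene carbon with the changed group.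

All barriers here are electronic energies from one level, B3LYP-D3(BJ)/def2-SVP; the geometries come from the gas phase for both media; two barriers that lie 1.0 kcal/mol or less apart count as too close to call; either member's barrier starts from the separated molecules. In the gas phase one finds a barrier of 12.8 kcal/mol for the (methoxycarbonyl)methyl member and of 11.1 kcal/mol for the trifluoromethoxy member; between the two lies a gap of 1.7 kcal/mol, the trifluoromethoxy member being the lower. In a conductor-like polarizable continuum model of acetonitrile, the (methoxycarbonyl)methyl member has a barrier of 15.4 kcal/mol and the trifluoromethoxy member one of 13.2 kcal/mol; the trifluoromethoxy member's is the lower by 2.2 kcal/mol. Set against the gas phase, the conductor-like model of acetonitrile moves the (methoxycarbonyl)methyl member's barrier by +2.6 kcal/mol and the trifluoromethoxy member's by +2.1 kcal/mol; with its sign, as the trifluoromethoxy member's barrier less the (methoxycarbonyl)methyl member's, the gap reads -1.7 kcal/mol and then -2.2 kcal/mol: a move of 0.5 kcal/mol. Among 420 counted pairs that 327 reactions of the class form, barriers move by 2.0 kcal/mol in the median, gaps by 0.3 kcal/mol, each taken without its sign; in eight of ten pairs the gap moves by 0.8 kcal/mol at most; the order that is called in the gas phase, in 226 pairs, stands in the conductor-like model of acetonitrile in 185, is turned round in none and is too close to call in 41; this pair is among those counted. When a further pair of the class is taken up, carry the gap over from the gas phase to the conductor-like model of acetonitrile unchanged and allow 0.8 kcal/mol, which covers eight cases of ten; against a gap's 0.3 kcal/mol, a barrier's own median move is 2.0 kcal/mol: twice as much or more; what is counted is what the change of medium does to a pair's gap, not the error of the continuum model. Here the gap moves by 0.5 kcal/mol, which is within the allowance of 0.8 kcal/mol; the pair's order holds: the trifluoromethoxy member has the lower barrier in the gas phase and in the conductor-like model of acetonitrile.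

How often such an estimate holds was counted on some computed cases of the class; for further cases it may hold less often.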